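`C=CC[N+:3](=[CH2:2])[O-:6].O=[N+]([O-])[CH:1]=[CH2:5]>>C=CC[N:3]1[CH2:2][CH2:5][C@H:1]([N+](=O)[O-])[O:6]1`

`C=CC[N+:3](=[CH2:2])[O-:6].C1CC1[CH:1]=[CH2:5]>>C=CC[N:3]1[CH2:2][CH2:5][C@H:1](C2CC2)[O:6]1`

Read from left to right, both reactions drawn here are of one class: each is a 1,3-dipolar cycloaddition of a nitrone to an alkene.

The single change between the two structures is the group on C1: the nitro member has a nitro group there, attached through its nitrogen, and the cyclopropyl member has a cyclopropyl group, a three-membered carbon ring attached through one of its ring carbons. The nitrone is the same molecule in both members. Its N3 carries an allyl group and a formal positive charge, C2 is a methylene carbon joined to N3 by a double bond, and O6 is joined to N3 by a single bond and carries a formal negative charge. The alkene partner has a methylene end, C5, joined by a double bond to C1, which bears one hydrogen and the varied group. In both members, two new bonds form: C2-C5 forms and O6-C1 forms. C2-N3 drops to a single bond, and C5-C1 drops to a single bond. No bond is drawn as breaking. The varied group therefore stands directly on C1, one of the two atoms of the alkene that takes a new bond. Each product is a five-membered ring that runs N3, C2, C5, C1, O6 and back to N3, with the allyl group on N3 and the varied group on C1.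

The kind of energy and the medium stay the same throughout: electronic energy, in the gas phase; for either member a barrier is the height above the separated molecules; the geometries come from B3LYP-D3(BJ)/def2-SVP for both levels; gaps of 1.0 kcal/mol or less are left uncalled.

The nitro member comes to a barrier of 5.9 kcal/mol at M06-2X/def2-TZVP, the cyclopropyl member to one of 12.3 kcal/mol; between the two lies a gap of 6.4 kcal/mol, the nitro member being the lower.

At ωB97M-V/def2-TZVP the barrier is 5.7 kcal/mol for the nitro member and 11.5 kcal/mol for the cyclopropyl member: the two lie 5.8 kcal/mol apart, and the nitro member has the lower barrier.

The nitro member's barrier moves by -0.2 kcal/mol from M06-2X/def2-TZVP to ωB97M-V/def2-TZVP, the cyclopropyl member's by -0.8 kcal/mol; with its sign, as the cyclopropyl member's barrier less the nitro member's, the gap reads +6.4 kcal/mol and then +5.8 kcal/mol: a move of 0.6 kcal/mol.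

Taking the counted pairs of the class together, 268 pairs of 330 reactions, the median size of a barrier's move is 0.7 kcal/mol, that of a gap's move 0.2 kcal/mol; 0.5 kcal/mol or less holds for eight of ten gaps; 170 of the pairs have a gap that is called at M06-2X/def2-TZVP: at ωB97M-V/def2-TZVP the order is kept in 159 of these, turned round in none and too close to call in 11; this pair is among those counted.

For a further pair of this class, the gap at ωB97M-V/def2-TZVP is estimated as the gap at M06-2X/def2-TZVP, plus or minus 0.5 kcal/mol in eight cases of ten; the barriers themselves move at least twice as far: 0.7 kcal/mol in the median against 0.2 kcal/mol; the 0.5 kcal/mol comes from the spread of the gaps' moves and holds nothing of the error of either level.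

This pair's own move of the gap, 0.6 kcal/mol, lies beyond the 0.5 kcal/mol of eight in ten; the pair's order holds: the nitro member has the lower barrier at M06-2X/def2-TZVP and at ωB97M-V/def2-TZVP.

How often such an estimate holds was counted on some computed cases of the class; for further cases it may hold less often.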